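Start with what is drawn in `CNC(=O)[C@H:9]([O:3][CH:8]=[CH2:5])[CH:7]=[CH2:6]`. C9 is the busy carbon: it carries the N-methyl amide group, the ether oxygen O3, a hydrogen, and the vinyl group made of C7 and C6. On the other side of O3 sits a second vinyl unit, C8 joined to the terminal methylene C5. So the chain runs C5, C8, O3, C9, C7, C6, with a double bond at each end and the oxygen in the middle. The amide is attached to C9 and takes no part in the bond changes.

The product is `CNC(=O)/[CH:9]=[CH:7]\[CH2:6][CH2:5][CH:8]=[O:3]`. Reading the two drawings side by side, C5-C6 forms between the two methylene ends, and O3-C9 breaks. C8-O3 rises to a double bond, which gives the aldehyde. C9-C7 rises to a double bond as well, and that new alkene stands next to the amide carbonyl. C5-C8 drops to a single bond, and C7-C6 drops to a single bond. At the saddle point the reacting atoms form a ring of six atoms, in a boat shape, with the amide carbonyl s-cis to the developing C9-C7 double bond. The stereocentre at C9 is gone in the product, and a cis alkene is drawn in its place.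

How high is the climb to that saddle point, and what does the rearrangement give back? A word on conventions comes before any energy: what follows is electronic energy at B3LYP-D3(BJ)/def2-SVP in the gas phase wherever nothing else is named, with each barrier counted from the reactant at its lowest located minimum. At the geometry's own level the optimised structures lead to a barrier of 30.1 kcal/mol in electronic energy above the reactant at its lowest located minimum at B3LYP-D3(BJ)/def2-SVP in the gas phase. For the whole step the result is a -19.6 kcal/mol reaction energy in electronic energy between the separate, relaxed molecules of the two sides at B3LYP-D3(BJ)/def2-SVP in the gas phase.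

How does the number look when the same optimised structures are handed to other levels, with nothing optimised anew? Keeping the name of the functional and taking the other basis set, the calculation finds a barrier of 28.4 kcal/mol in electronic energy above the reactant at its lowest located minimum at B3LYP-D3(BJ)/6-31G(d)//B3LYP-D3(BJ)/def2-SVP in the gas phase. As for the shift, set against B3LYP-D3(BJ)/def2-SVP, B3LYP-D3(BJ)/6-31G(d)//B3LYP-D3(BJ)/def2-SVP lowers the barrier, counted from the reactant at its lowest located minimum, by 1.7 kcal/mol, both in electronic energy in the gas phase. The reaction side comes out as a -20.6 kcal/mol reaction energy in electronic energy between the separate, relaxed molecules of the two sides at B3LYP-D3(BJ)/6-31G(d)//B3LYP-D3(BJ)/def2-SVP in the gas phase.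

Next come the two levels that carry the second functional's name. The first of them yields a barrier of 34.2 kcal/mol in electronic energy above the reactant at its lowest located minimum at PBE0-D3(BJ)/def2-SVP//B3LYP-D3(BJ)/def2-SVP in the gas phase. Here, set against B3LYP-D3(BJ)/def2-SVP, PBE0-D3(BJ)/def2-SVP//B3LYP-D3(BJ)/def2-SVP raises the barrier, counted from the reactant at its lowest located minimum, by 4.1 kcal/mol, both in electronic energy in the gas phase. Its partner returns a barrier of 33.4 kcal/mol in electronic energy above the reactant at its lowest located minimum at PBE0-D3(BJ)/def2-TZVP//B3LYP-D3(BJ)/def2-SVP in the gas phase. In that case, set against B3LYP-D3(BJ)/def2-SVP, PBE0-D3(BJ)/def2-TZVP//B3LYP-D3(BJ)/def2-SVP raises the barrier, counted from the reactant at its lowest located minimum, by 3.2 kcal/mol, both in electronic energy in the gas phase.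

What does the remaining level make of the same saddle point? It has a barrier of 38.6 kcal/mol in electronic energy above the reactant at its lowest located minimum at M06-2X/6-311+G(d,p)//B3LYP-D3(BJ)/def2-SVP in the gas phase. It comes with a -17.3 kcal/mol reaction energy in electronic energy between the separate, relaxed molecules of the two sides at M06-2X/6-311+G(d,p)//B3LYP-D3(BJ)/def2-SVP in the gas phase. For the barrier, set against B3LYP-D3(BJ)/def2-SVP, M06-2X/6-311+G(d,p)//B3LYP-D3(BJ)/def2-SVP raises the barrier, counted from the reactant at its lowest located minimum, by 8.5 kcal/mol, both in electronic energy in the gas phase.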